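On seeing `Brc1ccc([CH2:1][OH:5])cc1.C1CC[C:8](=[O:7])C1>>Brc1ccc([CH:1]=[O:5])cc1.C1CC[CH:8]([OH:7])C1`, the forecaster thought of one closed relay: H5 would pass from O5 to O7 while H1 would pass from C1 to C8. The step drawn here, read from left to right, is an uncatalysed transfer of two hydrogens from an alcohol to a carbonyl group. Partner A is `[OH:5][CH2:1]c1ccc(Br)cc1`, which bears C1, O5, H5 and H1, and partner B is `[O:7]=[C:8]1CCCC1`, which bears O7 and C8.

Let us slow down and read only what is drawn before we go on with that thought. Partner A carries a benzene ring with a bromine on it, and partner B has a five-membered carbon ring. H1-C1 and O5-H5 break, while H1-C8 and H5-O7 form. C1-O5 rises to a double bond, and C8-O7 drops to a single bond.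

Back to the forecaster's line of thought. The forecaster reasoned that the atoms of the relay would have to carry the charge separation by themselves, with no metal or acid at hand. It reasoned that such a neutral transfer would be intrinsically costly. The aryl group on C1 should help modestly by easing the positive charge left on C1. The carbonyl carbon C8 should be a somewhat willing acceptor of H1. The forecaster judged the overall change to be mildly uphill. The forecaster expected H1-C1 to be a little longer than H1-C8 at the transition state, and it expected that transition state to be central. Bringing two molecules into one tight arrangement should add an entropic penalty to the free-energy barrier.

Now we turn to the calculation. The path runs in one stage. We start with H1 on C1, where partner A begins with an H1-C1 distance of 1.11 Å at the reactant end of the path. The optimised structure has an H1-C1 distance of 1.33 Å at the transition state, and the forecast of 1.38 Å for H1-C1 was 0.05 Å too long, which counts as a hit. On the receiving side, our yardstick is an H1-C8 distance of 1.11 Å at the product end of the path. Against it we set an H1-C8 distance of 1.34 Å at the transition state. The forecast of 1.36 Å for H1-C8 was 0.02 Å too long, which counts as a hit. H5 sits between its two oxygens, with an O5-H5 distance of 1.21 Å and an H5-O7 distance of 1.18 Å.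

Energy is the next question on the board. Barriers are counted from the separated molecules; unless something else is named they are given in free energy (low modes after Grimme, 1 M), in the gas phase, at ωB97M-V/def2-TZVP//B3LYP-D3(BJ)/def2-SVP. We take the partners one at a time. The electronic distortion energy of partner A at B3LYP-D3(BJ)/def2-SVP in the gas phase, 49.2 kcal/mol, is larger than that of partner B, 16.9 kcal/mol. With the two distorted partners facing each other, the calculation finds an electronic interaction energy of -46.7 kcal/mol between the two distorted partners at the transition state at B3LYP-D3(BJ)/def2-SVP in the gas phase. We can also glance at the frontier orbitals of the separate partners, and the gap from the HOMO of partner A to the LUMO of partner B at B3LYP-D3(BJ)/def2-SVP, 6.1 eV, and the gap from the HOMO of partner B to the LUMO of partner A at B3LYP-D3(BJ)/def2-SVP, 5.9 eV, are about the same.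

Now the height of the pass. The electronic profile comes first, with a 19.5 kcal/mol barrier in electronic energy above the separated molecules at B3LYP-D3(BJ)/def2-SVP in the gas phase. The climb we care about comes out as a 37.6 kcal/mol barrier in free energy (low modes after Grimme, 1 M) above the separated molecules at ωB97M-V/def2-TZVP//B3LYP-D3(BJ)/def2-SVP in the gas phase. The blind forecast of 47.0 kcal/mol for the barrier in free energy (low modes after Grimme, 1 M) above the separated molecules at ωB97M-V/def2-TZVP//B3LYP-D3(BJ)/def2-SVP in the gas phase was 9.4 kcal/mol too high.

That leaves the question of how far each bond has travelled at the top of the path. By bond order is meant the Wiberg bond order in the IAO basis, by charge the IAO charge, at B3LYP-D3(BJ)/def2-SVP. Around H1 we have H1-C1 with a bond order of 0.47 at the transition state and H1-C8 with a bond order of 0.44. Around H5 we have O5-H5 with a bond order of 0.42 and H5-O7 with a bond order of 0.46. The two carbon-oxygen bonds carry C1-O5 with a bond order of 1.30 and C8-O7 with a bond order of 1.30. On the carbonyl of partner B, we pair C8 with a charge of 0.40 e at the reactant end of the path with C8 with a charge of 0.27 e at the transition state. For its oxygen, we pair O7 with a charge of -0.41 e at the reactant end of the path with O7 with a charge of -0.48 e at the transition state.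

Measured against the two ends of the path, H1-C1 has covered 50% of the way to its product bond order, and H1-C8 has covered 48% of the way to its product bond order. H1-C1 and H1-C8 are about equally far along at the transition state. On the oxygen side, O5-H5 has covered 52% of the way to its product bond order at the transition state, and H5-O7 has covered 53% of the way to its product bond order. H5-O7 and O5-H5 are about equally far along at the transition state. On average the four forming and breaking bonds stand at 51% of their change in bond order at the transition state. The blind forecast that the transition state would be central holds: the transition state is central.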